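How high is the barrier for this furan and this aldehyde, and how much does the number depend on the level of theory?

Two bonds have to be made in `CC[c:1]1o[cH:5][cH:9][cH:7]1.c1coc(C[CH:8]=[O:2])c1>>CC[C@@:1]12O[C@@H:5]([CH:9]=[CH:7]1)[O:2][C@H:8]2Cc1ccco1`: C1-C8 and C5-O2. C8-O2 drops to a single bond, C1-C7 drops to a single bond, C9-C5 drops to a single bond, and C7-C9 rises to a double bond. C1 carries the ethyl group, and C8 carries the methylene group that links it to the second furan. C1 and C5 are the two ring carbons joined to the oxygen of the reacting furan, and O2 is the aldehyde oxygen. In the product, O2 links C5 to C8, and the furan oxygen bridges C1 and C5.

As drawn, from left to right, this step is a hetero-Diels-Alder reaction of a diene with a heterodienophile.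

The saddle point is endo, and the reacting atoms there form a ring of six atoms. It was optimised, along with the minima on both sides, at B3LYP-D3(BJ)/def2-SVP, and every other level here is a single point on those geometries. How high is the barrier at the geometry's own level? What does each single point give for the same saddle point?

The setting, unless another is named: electronic energy, B3LYP-D3(BJ)/def2-SVP, the gas phase, with a barrier measured from the separated molecules. The calculation starts with a 19.9 kcal/mol barrier at B3LYP-D3(BJ)/def2-SVP in the gas phase, in electronic energy, above the separated molecules. Among the single points, the one on the same basis set comes to a 30.0 kcal/mol barrier at B3LYP/def2-SVP//B3LYP-D3(BJ)/def2-SVP in the gas phase, in electronic energy, above the separated molecules. A different functional with a different basis set brings a 20.4 kcal/mol barrier at M06-2X/6-311+G(d,p)//B3LYP-D3(BJ)/def2-SVP in the gas phase, in electronic energy, above the separated molecules. The remaining single point stands at a 23.5 kcal/mol barrier at ωB97X-D/def2-TZVP//B3LYP-D3(BJ)/def2-SVP in the gas phase, in electronic energy, above the separated molecules.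

Now the product side, taken in the same order of levels. The starting value is a reaction energy of 3.0 kcal/mol at B3LYP-D3(BJ)/def2-SVP in the gas phase, in electronic energy, between the separate, relaxed molecules of the two sides. The next single point has a reaction energy of 12.9 kcal/mol at B3LYP/def2-SVP//B3LYP-D3(BJ)/def2-SVP in the gas phase, in electronic energy, between the separate, relaxed molecules of the two sides. After it comes a reaction energy of -1.4 kcal/mol at M06-2X/6-311+G(d,p)//B3LYP-D3(BJ)/def2-SVP in the gas phase, in electronic energy, between the separate, relaxed molecules of the two sides. The series closes with a reaction energy of 2.1 kcal/mol at ωB97X-D/def2-TZVP//B3LYP-D3(BJ)/def2-SVP in the gas phase, in electronic energy, between the separate, relaxed molecules of the two sides.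

What separates each barrier from the one at the geometry's own level? Take the dispersion term on its own: at B3LYP-D3(BJ)/def2-SVP, in electronic energy, the D3(BJ) dispersion term lowers the barrier, counted from the separated molecules, by 10.1 kcal/mol. For the next single point, in electronic energy in the gas phase, the change from B3LYP-D3(BJ)/def2-SVP to M06-2X/6-311+G(d,p)//B3LYP-D3(BJ)/def2-SVP moves the barrier, counted from the separated molecules, by 0.5 kcal/mol: the two values count as about the same. And for the remaining one, in electronic energy in the gas phase, the change from B3LYP-D3(BJ)/def2-SVP to ωB97X-D/def2-TZVP//B3LYP-D3(BJ)/def2-SVP raises the barrier, counted from the separated molecules, by 3.6 kcal/mol.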